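How much does the barrier of this step depend on the level of theory?

Start with what the drawing holds: `O=[C:7]1[CH2:9][C@:6](C2OCCO2)(C(F)(F)F)[O:2]1>>O=[C:7]=[CH2:9].FC(F)(F)[C:6](C1OCCO1)=[O:2]` C6 carries the trifluoromethyl group and a five-membered ring with two oxygens, and it is also bonded to O2 and to the methylene carbon C9. C7 is the carbonyl carbon, bonded to O2 and C9, so C6, O2, C7 and C9 make up a four-membered ring. Going to the right, two bonds break, C9-C6 and O2-C7, while C9-C7 rises to a double bond and C6-O2 rises to a double bond. As drawn, from left to right, this step is a [2+2] cycloreversion of a beta-lactone to a ketene and a carbonyl compound.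

Two things are open. How high is the saddle point between these two sides, and what does each level say about the energy of the products? The saddle point and the minima on both sides were optimised at B3LYP-D3(BJ)/def2-SVP, and every other level that comes up is a single point on those structures. Unless something else is named, an energy here is an electronic energy at B3LYP-D3(BJ)/def2-SVP in the gas phase, and a barrier is counted from the reactant at its lowest located minimum.

Our starting figure is a barrier in electronic energy above the reactant at its lowest located minimum at B3LYP-D3(BJ)/def2-SVP in the gas phase that comes to 53.7 kcal/mol. The step comes with a reaction energy of 39.8 kcal/mol in electronic energy between the separate, relaxed molecules of the two sides at B3LYP-D3(BJ)/def2-SVP in the gas phase.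

Now remove the dispersion term from that level, and the calculation gives a barrier in electronic energy above the reactant at its lowest located minimum at B3LYP/def2-SVP//B3LYP-D3(BJ)/def2-SVP in the gas phase that comes to 54.0 kcal/mol. Beside it stands a reaction energy of 34.1 kcal/mol in electronic energy between the separate, relaxed molecules of the two sides at B3LYP/def2-SVP//B3LYP-D3(BJ)/def2-SVP in the gas phase. At B3LYP-D3(BJ)/def2-SVP, in electronic energy, the D3(BJ) dispersion term moves the barrier, counted from the reactant at its lowest located minimum, by 0.3 kcal/mol, which counts as about the same.

Another basis set brings a barrier in electronic energy above the reactant at its lowest located minimum at B3LYP/6-31G(d)//B3LYP-D3(BJ)/def2-SVP in the gas phase that comes to 54.0 kcal/mol. The step then comes with a reaction energy of 34.7 kcal/mol in electronic energy between the separate, relaxed molecules of the two sides at B3LYP/6-31G(d)//B3LYP-D3(BJ)/def2-SVP in the gas phase. Set against B3LYP-D3(BJ)/def2-SVP, B3LYP/6-31G(d)//B3LYP-D3(BJ)/def2-SVP moves the barrier, counted from the reactant at its lowest located minimum, by 0.3 kcal/mol, which counts as about the same, both in electronic energy in the gas phase.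

Three other functionals remain, each with a triple-zeta basis set. The first of them brings a barrier in electronic energy above the reactant at its lowest located minimum at M06-2X/def2-TZVP//B3LYP-D3(BJ)/def2-SVP in the gas phase that comes to 53.7 kcal/mol. Its partner figure is a reaction energy of 38.0 kcal/mol in electronic energy between the separate, relaxed molecules of the two sides at M06-2X/def2-TZVP//B3LYP-D3(BJ)/def2-SVP in the gas phase. Set against B3LYP-D3(BJ)/def2-SVP, M06-2X/def2-TZVP//B3LYP-D3(BJ)/def2-SVP moves the barrier, counted from the reactant at its lowest located minimum, by 0.0 kcal/mol, which counts as about the same, both in electronic energy in the gas phase.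

The second brings a barrier in electronic energy above the reactant at its lowest located minimum at PBE0-D3(BJ)/def2-TZVP//B3LYP-D3(BJ)/def2-SVP in the gas phase that comes to 55.2 kcal/mol. Its partner figure is a reaction energy of 41.1 kcal/mol in electronic energy between the separate, relaxed molecules of the two sides at PBE0-D3(BJ)/def2-TZVP//B3LYP-D3(BJ)/def2-SVP in the gas phase. Set against B3LYP-D3(BJ)/def2-SVP, PBE0-D3(BJ)/def2-TZVP//B3LYP-D3(BJ)/def2-SVP raises the barrier, counted from the reactant at its lowest located minimum, by 1.5 kcal/mol, both in electronic energy in the gas phase.

The third brings a barrier in electronic energy above the reactant at its lowest located minimum at ωB97M-V/def2-TZVP//B3LYP-D3(BJ)/def2-SVP in the gas phase that comes to 54.3 kcal/mol. Its partner figure is a reaction energy of 39.1 kcal/mol in electronic energy between the separate, relaxed molecules of the two sides at ωB97M-V/def2-TZVP//B3LYP-D3(BJ)/def2-SVP in the gas phase. Set against B3LYP-D3(BJ)/def2-SVP, ωB97M-V/def2-TZVP//B3LYP-D3(BJ)/def2-SVP moves the barrier, counted from the reactant at its lowest located minimum, by 0.6 kcal/mol, which counts as about the same, both in electronic energy in the gas phase.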